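Let us begin at the reactant end of the path, where every bond stands as drawn. Here is the step on the board: `CC(C)/[CH:2]=[S+:4]/[O-:7].CC/[CH:8]=[CH:9]\C>>CC[C@H:8]1[O:7][S:4][C@H:2](C(C)C)[C@H:9]1C`.

The step drawn here, read from left to right, is a 1,3-dipolar cycloaddition of a sulfine (a thiocarbonyl oxide) to an alkene.

Take the left side of the arrow. One partner is `CC(C)/[CH:2]=[S+:4]/[O-:7]`. C2 carries a hydrogen and the isopropyl group, and it is doubly bonded to S4. S4 bears the formal positive charge and is singly bonded to O7, which bears the formal negative charge. So C2, S4 and O7 make a chain of three atoms. The other partner is `CC/[CH:8]=[CH:9]\C`, an alkene with C8 doubly bonded to C9. C8 carries the ethyl group, C9 carries the methyl group, and the two groups are drawn cis.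

Now we read the right side, `CC[C@H:8]1[O:7][S:4][C@H:2](C(C)C)[C@H:9]1C`. Two new bonds are drawn there: C2-C9 forms, and O7-C8 forms. C2-S4 drops to a single bond, and so does C9-C8. The formal charges are gone. Walking round the ring we meet C2, S4, O7, C8 and C9, and then C2 again, so the drawn product has a ring of five atoms. The transition state of this path is exo, with the methyl group on C9 as the reference group.

We fix our terms and then walk along the path. Unless something else is named, an energy here is an electronic energy at B3LYP-D3(BJ)/def2-SVP in the gas phase, and a barrier is counted from the complex of the two partners. By bond order is meant the Wiberg bond order in the IAO basis, by charge the IAO charge.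

Where does the transition state lie? The transition state lies at 45% of the stretch of the path in which the bonds change. We put our fingers on C2 and C9, and on O7 and C8, at that place: 45% into the stretch of the path in which the bonds change, the electronic energy at B3LYP-D3(BJ)/def2-SVP in the gas phase stands at 14.3 kcal/mol above the complex of the two partners; C2-C9 is 2.21 Å long (bond order 0.38), O7-C8 is 2.23 Å long (0.29).

How high is the climb? The calculation gives a 14.3 kcal/mol barrier in electronic energy above the complex of the two partners at B3LYP-D3(BJ)/def2-SVP in the gas phase. Beside that number we set a 22.5 kcal/mol barrier in electronic energy above the complex of the two partners at ωB97M-V/def2-TZVP//B3LYP-D3(BJ)/def2-SVP in the gas phase.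

How far have the bond changes come at the saddle point? Judged by how far the bond changes have come at the transition state, 35% on average (under 40% early, over 60% late), the transition state is early; the per cent of the stretch says where it lies on the way, which is another measure. The path runs in one stage.

We go on along the path and look again at C2, C9, O7 and C8, the four atoms of the two new bonds: 97% into the stretch of the path in which the bonds change, the electronic energy at B3LYP-D3(BJ)/def2-SVP in the gas phase stands at 25.1 kcal/mol below the complex of the two partners; C2-C9 is 1.63 Å long (bond order 0.95), O7-C8 is 1.63 Å long (0.85).

The point at 97% of that stretch is not the path's end: its energy stands 14.3 kcal/mol above the minimum at the product end of the path. For the step as a whole we have a reaction energy in electronic energy between the minima at the two ends of the path at B3LYP-D3(BJ)/def2-SVP in the gas phase that comes to -39.4 kcal/mol. A basis as small as def2-SVP describes oxidised sulfur poorly. With the geometries unchanged, a better level, ωB97M-V/def2-TZVP, gives this step a reaction energy of -34.1 kcal/mol.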